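`Clc1cccc([N:9]=[N+:4]=[N-:2])c1.C1[CH:5]=[CH:1]1>>Clc1cccc([N:9]2[N:4]=[N:2][C@H:1]3C[C@@H:5]23)c1`

`CC(C)(C)[N:9]=[N+:4]=[N-:2].C1[CH:5]=[CH:1]1>>CC(C)(C)[N:9]1[N:4]=[N:2][C@@H:1]2C[C@H:5]12`

As drawn, from left to right, either reaction is a 1,3-dipolar cycloaddition of an azide to an alkene.

Same in both: the alkene partner is cyclopropene, a three-membered carbon ring whose double bond joins C5 and C1, with a methylene as the third ring atom. The azide is also built alike in both, a chain of N9, N4 and N2, with a formal plus charge on the central N4 and a formal minus charge on the terminal N2. N9 carries the substituent. The bond changes are shared too: N9-C5 forms and N2-C1 forms. N9-N4 drops to a single bond, and C5-C1 drops to a single bond. No bond is drawn as breaking.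

The one change is the group on N9. N9 takes up a new bond, so the group stands directly on a reacting atom. In the 3-chlorophenyl member it is a phenyl ring bonded to N9 through one ring carbon, with chlorine on the ring carbon meta to that one. In the tert-butyl member it is a carbon bearing three methyl groups, bonded straight to N9.

Each product has a five-membered triazoline ring of N9, N4, N2, C1 and C5, with a double bond between N4 and N2 and the formal charges gone. This ring shares the C5-C1 bond with a cyclopropane ring.

Every barrier below is an electronic energy in the gas phase; either member's barrier starts from the separated molecules; the geometries come from B3LYP-D3(BJ)/def2-SVP for both levels; two barriers that lie 1.0 kcal/mol or less apart count as too close to call. The 3-chlorophenyl member's barrier stands at 8.8 kcal/mol and the tert-butyl member's at 9.4 kcal/mol at B3LYP-D3(BJ)/def2-SVP; the gap, 0.6 kcal/mol, is too close to call. At B3LYP-D3(BJ)/def2-TZVP the barrier is 11.6 kcal/mol for the 3-chlorophenyl member and 12.7 kcal/mol for the tert-butyl member: the two lie 1.1 kcal/mol apart, and the 3-chlorophenyl member has the lower barrier. From B3LYP-D3(BJ)/def2-SVP to B3LYP-D3(BJ)/def2-TZVP the 3-chlorophenyl member's barrier moves by +2.8 kcal/mol and the tert-butyl member's by +3.3 kcal/mol: the gap (the tert-butyl member's barrier less the 3-chlorophenyl member's) goes from +0.6 kcal/mol to +1.1 kcal/mol and so moves by 0.5 kcal/mol. For the 490 pairs counted in this class, which 505 reactions make up, by size, the median move is 4.1 kcal/mol for a barrier and 0.5 kcal/mol for a gap, and eight gaps of ten move by 1.0 kcal/mol or less; 278 of the pairs have a gap that is called at B3LYP-D3(BJ)/def2-SVP: at B3LYP-D3(BJ)/def2-TZVP the order is kept in 234 of these, turned round in none and too close to call in 44; this pair is one of those counted. As for a further pair of this class, the gap at B3LYP-D3(BJ)/def2-TZVP is usually found within 1.0 kcal/mol of the gap at B3LYP-D3(BJ)/def2-SVP; a single barrier is another matter: its median move, 4.1 kcal/mol, is at least twice the gap's, 0.5 kcal/mol; none of these numbers says how accurate either level is. This pair's own move of the gap, 0.5 kcal/mol, lies within the 1.0 kcal/mol that covers eight cases of ten; and an order that cannot be called at B3LYP-D3(BJ)/def2-SVP is called at B3LYP-D3(BJ)/def2-TZVP: the lower barrier is the 3-chlorophenyl member's.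

How often such an estimate holds was counted on some computed cases of the class; for further cases it may hold less often.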